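Chlorine on one carbon, a phenyl ring on one nitrogen, and a methylene link to an oxazole ring on one alkyne carbon: these are the groups at the reacting atoms of `Cl[C:1]#[N+:3][N-:6]c1ccccc1.c1coc(C[C:4]#[CH:8])n1>>Cl[c:1]1[n:3][n:6](-c2ccccc2)[c:4](Cc2ncco2)[cH:8]1`. The step drawn here, read from left to right, is a 1,3-dipolar cycloaddition of a nitrile imine to an alkyne.

What is the molecule with the chlorine? In `Cl[C:1]#[N+:3][N-:6]c1ccccc1`, C1 carries the chlorine and is triple-bonded to N3, N3 is joined by a single bond to N6, and N6 carries the phenyl ring. N3 bears a formal positive charge and N6 a formal negative charge, and the molecule as a whole is neutral.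

What is its partner? `[CH:8]#[C:4]Cc1ncco1` is a terminal alkyne. Its triple bond C8-C4 has a hydrogen on C8 and a methylene group on C4. The other bond of that methylene group runs to the ring carbon lying between the oxygen and the nitrogen of the oxazole.

What stands on the product side? There is one molecule, `Cl[c:1]1[cH:8][c:4](Cc2ncco2)[n:6](-c2ccccc2)[n:3]1`, a pyrazole: a five-membered ring of C1, N3, N6, C4 and C8, with two neighbouring nitrogens and no formal charges.

Which bonds are new? Two bonds form. C1-C8 joins the chlorine-bearing carbon to the hydrogen-bearing alkyne carbon, and N6-C4 joins the phenyl-bearing nitrogen to the alkyne carbon with the methylene group.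

Which bonds are gone? Every pair of atoms joined on the left is still joined on the right. C1-N3 and C8-C4, triple on the left, are double in the ring when it is written with alternating bonds.

The comparison is of electronic energies in the gas phase; a reaction energy is the difference between the separate, relaxed molecules of the two sides; both levels are run on one set of geometries, from B3LYP-D3(BJ)/def2-SVP. For this step the calculation gives a reaction energy of -106.6 kcal/mol at B3LYP/def2-SVP and of -115.5 kcal/mol at B3LYP-D3(BJ)/def2-SVP, a shift of -8.9 kcal/mol. In this class, with 384 steps counted, the same change of level shifts the reaction energy by -7.7 kcal/mol in the median, by -9.7 kcal/mol to -5.3 kcal/mol in eight of ten; this step is among those counted and lies inside that span. Given a further step of the class, the estimate of the reaction energy at B3LYP-D3(BJ)/def2-SVP is the value at B3LYP/def2-SVP less 7.7 kcal/mol, give or take 2.4 kcal/mol (how far that span reaches from its median); that margin is on the change of level alone. Worked on this step, -106.6 kcal/mol less 7.7 kcal/mol makes -114.3 kcal/mol; at B3LYP-D3(BJ)/def2-SVP the calculation gives -115.5 kcal/mol, 1.2 kcal/mol away, inside the margin.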